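In this case the forecaster could see the structures of the two sides, the bonds that change, the level and the medium; it could see no number of the calculation, neither an energy nor a distance. The reaction as drawn is `C/[C:5](=[CH:1]/[C:8](c1ccccc1Cl)=[O:9])[O:3][CH:7]=O>>C[C:5](/[CH:1]=[C:8](/c1ccccc1Cl)[O:9][CH:7]=O)=[O:3]`. The step drawn here, read from left to right, is a 1,5-shift of an acyl group between the two oxygens of an enol ester of a 1,3-dicarbonyl compound. Reading the labels, the formyl carbon C7 is bound to O3 on the left, and O3 is bound to C5, the carbon that carries the methyl group. C5 is doubly bonded to C1, and C1 is joined to C8, which carries the chlorophenyl ring and the ketone oxygen O9. On the right the formyl carbon is bound to O9. So O9-C7 forms and O3-C7 breaks. Along the chain, C8-C1 rises to a double bond and C5-O3 rises to a double bond, while O9-C8 and C1-C5 each drop to a single bond.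

The forecaster pictured O9 attacking C7 with O3-C7 loosening in the same event. It reasoned that pyramidalising C7 should carry no penalty for the smallest acyl group. The forecaster thought that the cyclic geometry of the shift should be easy to adopt. The forecaster argued that a carbon-oxygen sigma bond would have to be largely broken and that the conjugation of the chain would be disrupted midway. The forecaster concluded that the barrier should be neither high nor low. The forecaster judged the two ends to be close in energy. It concluded that the transition state should then be central, with the breaking and forming carbon-oxygen bonds of comparable length. Both bonds were expected to be stretched beyond a normal ester bond and to stay short of full separation.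

The energy comes first. Barriers are counted from the reactant at its lowest located minimum; unless something else is named they are given in electronic energy, in the gas phase, at ωB97M-V/def2-TZVP//B3LYP-D3(BJ)/def2-SVP. Between the two sides stands a 0.4 kcal/mol reaction energy in electronic energy between the separate, relaxed molecules of the two sides at ωB97M-V/def2-TZVP//B3LYP-D3(BJ)/def2-SVP in the gas phase. The climb to the saddle point is a barrier in electronic energy above the reactant at its lowest located minimum at ωB97M-V/def2-TZVP//B3LYP-D3(BJ)/def2-SVP in the gas phase that comes to 12.1 kcal/mol. The blind forecast of 25.0 kcal/mol for the barrier in electronic energy above the reactant at its lowest located minimum at ωB97M-V/def2-TZVP//B3LYP-D3(BJ)/def2-SVP in the gas phase came out 12.9 kcal/mol too high. The path has a single stage, and its saddle point has a single imaginary frequency of 341i cm-1.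

How far are the two bonds to C7 stretched at the saddle point? The bond that breaks begins with an O3-C7 distance of 1.37 Å at the reactant end of the path. In the optimised saddle point the calculation has an O3-C7 distance of 1.67 Å at the transition state. The forecast of 1.85 Å for O3-C7 came out 0.18 Å too long. The bond that forms stands at an O9-C7 distance of 1.67 Å in the same structure. The forecast of 1.88 Å for O9-C7 came out 0.21 Å too long. Its path ends with an O9-C7 distance of 1.37 Å at the product end of the path. O9-C7 at the transition state, 1.67 Å, and O3-C7, 1.67 Å, are about the same.

Bond orders and charges give the next view of the saddle point. Bond orders are Wiberg bond orders in the IAO basis and charges are IAO charges, at B3LYP-D3(BJ)/def2-SVP. Around the formyl carbon stand a bond order of 0.54 for O9-C7 at the transition state and a bond order of 0.54 for O3-C7. The chain shows a bond order of 1.36 for C8-C1 and a bond order of 1.38 for C5-O3. Beside them stand a bond order of 1.35 for O9-C8 and a bond order of 1.35 for C1-C5. Atom by atom, the oxygen O9 shows a charge of -0.42 e on O9 at the reactant end of the path beside a charge of -0.37 e on O9 at the transition state. The oxygen O3 shows a charge of -0.32 e on O3 at the reactant end of the path beside a charge of -0.36 e on O3 at the transition state. The formyl carbon shows a charge of 0.42 e on C7 at the reactant end of the path beside a charge of 0.42 e on C7 at the transition state.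

The last question is how far the shift has come at the saddle point. O9-C7 has made 54% of its change in bond order, and O3-C7 has made 48% of its change in bond order. O9-C7 makes up 48% of the stretching of the two forming and breaking bonds in the imaginary mode, and O3-C7 makes up 52% of the stretching of the two forming and breaking bonds in the imaginary mode. On average the two forming and breaking bonds stand at 51% of their change in bond order at the transition state. The blind forecast that the transition state would be central holds: the saddle point is central.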